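Here is the step I am stuck on, `C/[C:5](c1ccc(Cl)cc1)=[S+:1]\[O-:9].N#C[C:3]#[C:6]C#N>>C[C@@:5]1(c2ccc(Cl)cc2)[S:1][O:9][C:6](C#N)=[C:3]1C#N`: what does its transition state look like, and how high is its barrier?

Start with the first thing a reader of these structures notices. At first sight the forecaster reasoned that the two cyano groups should lower the empty orbitals of the triple bond.

As drawn, from left to right, this step is a 1,3-dipolar cycloaddition of a sulfine (a thiocarbonyl oxide) to an alkyne. Partner A is `C/[C:5](=[S+:1]\[O-:9])c1ccc(Cl)cc1`, which bears S1, C5 and O9, and partner B is `N#C[C:3]#[C:6]C#N`, which bears C3 and C6.

Now read the drawing slowly. In partner A, C5 carries a methyl group and a chlorophenyl ring, and S1 stands between C5 and O9. Partner B has a cyano group on each of C3 and C6. As drawn, C5-C3 and O9-C6 are the two bonds that form, and they close a ring of five atoms: C5, S1, O9, C6 and C3. C5-S1 drops to a single bond, and C3-C6 is drawn double in the product.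

From there the forecast went on step by step. The forecaster reasoned that the main interaction should be donation from the filled pi system of partner A into partner B. It argued that the aryl and methyl groups on C5 would raise the filled orbital of partner A. The forecaster thought that C5 would carry the donor character, so the carbon-carbon bond should be the shorter of the two forming bonds at the saddle point. It reasoned that the oxygen end would be harder and less polarizable, and that its bond would stay the longer one. The forecaster reasoned that the electronic match should keep the barrier low. The forecaster expected the release of the charge separation in partner A to help as well, and it reasoned that no bond would have to break first. The forecaster pictured the saddle point at a central position along the path.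

Now let us turn to the calculation, one question at a time. What does the route look like? The path runs in one stage, and the saddle point on it has a single imaginary frequency of 420i cm-1.

How far apart are the reacting ends there? The optimised structure has a C5-C3 distance of 2.49 Å at the transition state. The forecast of 2.20 Å for C5-C3 is 0.29 Å shorter than the calculated value. The new bond ends up with a C5-C3 distance of 1.53 Å at the product end of the path.

At the oxygen end, the same saddle point has an O9-C6 distance of 1.86 Å at the transition state. The forecast of 2.40 Å for O9-C6 is 0.54 Å longer than the calculated value. In the finished ring this bond stands at an O9-C6 distance of 1.34 Å at the product end of the path.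

The motion across the barrier has its own say: C5-C3 makes up 23% of the stretching of the two forming bonds in the imaginary mode, and O9-C6 makes up 77% of the stretching of the two forming bonds in the imaginary mode.

Bond orders are the next thing to look at. The charges are IAO charges and the bond orders are of Wiberg's kind, in the IAO basis, at B3LYP-D3(BJ)/def2-SVP. At the saddle point the calculation has C5-C3 with a bond order of 0.20 at the transition state and O9-C6 with a bond order of 0.44. For the bonds already present in the partners, it has C5-S1 with a bond order of 1.29, C3-C6 with a bond order of 2.14 and S1-O9 with a bond order of 1.07. Measured along the whole path, C5-C3 has made 21% of its change in bond order, and O9-C6 has made 39% of its change in bond order. The two forming bonds have made 30% of their change in bond order on average, with a synchronicity of 0.70 at the transition state. The blind forecast that the transition state would be central does not hold: the saddle point is early.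

Now the orbitals of the separate partners. Partner A has the HOMO of partner A at -6.2 eV at B3LYP-D3(BJ)/def2-SVP and the LUMO of partner A at -2.6 eV at B3LYP-D3(BJ)/def2-SVP. Partner B has the HOMO of partner B at -9.1 eV at B3LYP-D3(BJ)/def2-SVP and the LUMO of partner B at -3.3 eV at B3LYP-D3(BJ)/def2-SVP. The gap from the HOMO of partner B to the LUMO of partner A at B3LYP-D3(BJ)/def2-SVP, 6.5 eV, is larger than the gap from the HOMO of partner A to the LUMO of partner B at B3LYP-D3(BJ)/def2-SVP, 2.9 eV.

That brings us to the energies. Energies are given in electronic energy at ωB97M-V/def2-TZVP//B3LYP-D3(BJ)/def2-SVP in the gas phase, unless something else is named, and a barrier is counted from the separated molecules. Bringing each partner into its shape at the saddle point has a price: the electronic distortion energy of partner B at B3LYP-D3(BJ)/def2-SVP in the gas phase, 14.2 kcal/mol, is larger than that of partner A, 11.9 kcal/mol. Against that price stands an electronic interaction energy of -19.6 kcal/mol between the two distorted partners at the transition state at B3LYP-D3(BJ)/def2-SVP in the gas phase. The step as a whole comes with a reaction energy of -49.9 kcal/mol in electronic energy between the separate, relaxed molecules of the two sides at ωB97M-V/def2-TZVP//B3LYP-D3(BJ)/def2-SVP in the gas phase.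

Last comes the climb you asked about. On the geometries optimised at B3LYP-D3(BJ)/def2-SVP, the saddle point's and those of the minima on both sides, the barrier in electronic energy above the separated molecules in the gas phase comes to 6.6 kcal/mol at B3LYP-D3(BJ)/def2-SVP, 6.7 kcal/mol at B3LYP-D3(BJ)/6-31G(d), 5.7 kcal/mol at PBE0-D3(BJ)/def2-SVP, 10.9 kcal/mol at ωB97X-D/def2-SVP and 15.4 kcal/mol at ωB97M-V/def2-TZVP. The blind forecast of 11.0 kcal/mol for the barrier in electronic energy above the separated molecules at ωB97M-V/def2-TZVP//B3LYP-D3(BJ)/def2-SVP in the gas phase lies 4.4 kcal/mol under the calculated value.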